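Reading `CN(C)C(=O)[N-:3]/[N+:8](C)=[N:1]/C.FC(F)(F)[C:7]#[CH:5]>>CN(C)C(=O)[N:3]1[N:8](C)[N:1](C)[C:7](C(F)(F)F)=[CH:5]1` from left to right, the bonds to make are N1-C7 and N3-C5. As drawn, from left to right, this step is a 1,3-dipolar cycloaddition of an azimine to an alkyne.

The left-hand molecule, `C/[N:1]=[N+:8](\C)[N-:3]C(=O)N(C)C`, is a chain of three nitrogens: N3, N8 and N1. N3 carries the formal negative charge and bears a carbonyl group, whose carbon also holds a dimethylamino group. N8, in the middle, carries the formal positive charge and bears a methyl group. N1 is joined to N8 by a double bond and bears a methyl group of its own. The partner, `[CH:5]#[C:7]C(F)(F)F`, is a terminal alkyne: C5 bears the one hydrogen, C7 bears the trifluoromethyl group, and a triple bond joins the two carbons.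

Each end of the nitrogen chain has to meet one end of the triple bond. N1, the end with the methyl group, forms its new bond to C7, the carbon with the trifluoromethyl group. N3, the end with the carbonyl group, forms its new bond to C5, the carbon with the hydrogen. In the same step N1-N8 drops to a single bond. C7-C5 is drawn as a triple bond on the left and as a double bond on the right. N3 and N8 are joined by a line drawn single on both sides of the arrow. The product is a neutral five-membered ring of three nitrogens and two carbons: N3 keeps the carbonyl group, N8 and N1 their methyl groups, C7 the trifluoromethyl group and C5 its hydrogen, and the formal charges are gone.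

The geometries come from B3LYP-D3(BJ)/def2-SVP; the barriers, electronic energies in the gas phase, count from the separated molecules. +5.9 kcal/mol: by so much this step's barrier moves from B3LYP-D3(BJ)/def2-SVP, 3.4 kcal/mol, to ωB97M-V/def2-TZVP, 9.3 kcal/mol. For that change the class's median is +6.0 kcal/mol over 255 steps computed alike; eight of ten lie between +3.8 kcal/mol and +7.3 kcal/mol; this step lies inside that span. In eight of ten or more of these steps the class's median, added to the barrier at B3LYP-D3(BJ)/def2-SVP, gave the barrier at ωB97M-V/def2-TZVP to within 2.2 kcal/mol: on a next step of the class computed alike allow for that much. Held against this step: the sum, 9.4 kcal/mol, lies 0.1 kcal/mol from the barrier at ωB97M-V/def2-TZVP, 9.3 kcal/mol: inside the allowance.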